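`C[C:5](=[O:6])[C@H:3](c1ccncc1)[SiH3:2]>>C/[C:5]([O:6][SiH3:2])=[CH:3]/c1ccncc1`

`C[C:5](=[O:6])[C@@H:3](C1OCCO1)[SiH3:2]>>C/[C:5]([O:6][SiH3:2])=[CH:3]/C1OCCO1`

The two reactions shown share their class: either one, taken from left to right as drawn, is a 1,3-shift of a silyl group from carbon to oxygen.

One group separates these two reactions: the 4-pyridyl member carries a 4-pyridyl group on C3, and the 1,3-dioxolan-2-yl member carries a 1,3-dioxolan-2-yl group there. The 4-pyridyl group is a six-membered ring with one nitrogen, joined to C3 through the ring carbon opposite that nitrogen. The 1,3-dioxolan-2-yl group is a five-membered ring with two oxygens, joined to C3 through the carbon between them. On the left-hand side of each reaction stands a methyl ketone: C5 is the carbonyl carbon, double-bonded to O6, and its neighbour C3 bears the silyl group through Si2, along with one hydrogen and the group that differs. On the right-hand side stands the silyl ether of an enol, with the silyl group on O6. In both members the new bond is Si2-O6, and Si2-C3 is gone. C3-C5 rises to a double bond, and C5-O6 drops to a single bond. On both sides the group that differs sits on C3, an atom whose bonds change, and C5 is the next atom along.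

Right-hand side less left-hand side, taken between the reactant and the product, each at its lowest located minimum: that is either member's reaction energy; reaction energies are ranked with their signs, the more negative being the lower, and not ranked at 1.0 kcal/mol or less apart; what is compared throughout is the electronic reaction energy in the gas phase; reactants and products keep the structures optimised at B3LYP-D3(BJ)/def2-SVP, at whichever level their energy is computed.

Taken at M06-2X/def2-TZVP, the reaction energy is -13.9 kcal/mol in the 4-pyridyl member's case and -11.2 kcal/mol in the 1,3-dioxolan-2-yl member's; the two differ by 2.7 kcal/mol, with the 4-pyridyl member the lower.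

At ωB97M-V/def2-TZVP the reaction energy of the 4-pyridyl member is -10.1 kcal/mol and that of the 1,3-dioxolan-2-yl member -7.7 kcal/mol; the 4-pyridyl member's reaction energy is the lower of the two, by 2.4 kcal/mol.

The difference, the 1,3-dioxolan-2-yl member's reaction energy less the 4-pyridyl member's, is itself a reaction energy: that of a formal exchange, the 1,3-dioxolan-2-yl member's reaction run forwards and the 4-pyridyl member's run backwards.

As the level changes, the 4-pyridyl member's reaction energy shifts by +3.8 kcal/mol, the 1,3-dioxolan-2-yl member's by +3.5 kcal/mol: the difference goes from +2.7 kcal/mol to +2.4 kcal/mol, a change of 0.3 kcal/mol.

For 196 pairs from 185 reactions of the class, a pair's difference changes by a median of 0.3 kcal/mol, against 3.0 kcal/mol for a reaction energy alone, both as sizes; in eight pairs out of ten the change is 0.6 kcal/mol or less; ranking is possible at M06-2X/def2-TZVP for 144 pairs: at ωB97M-V/def2-TZVP the ranking comes out the same in 134, opposite in none, too close to call in 10; this pair is part of that count.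

In the case of one more pair from this class, take the difference at ωB97M-V/def2-TZVP to be its value at M06-2X/def2-TZVP: within 0.6 kcal/mol of that value eight times out of ten; of the 144 ranked pairs the ranking survives in 134; for a single reaction energy the median shift is 3.0 kcal/mol, two times the difference's 0.3 kcal/mol or more; what is measured is the change of level, not the error of either level.

This pair's own difference changes by 0.3 kcal/mol between the two settings, within the rule's 0.6 kcal/mol; the 4-pyridyl member stays the lower member, at M06-2X/def2-TZVP and at ωB97M-V/def2-TZVP.

How often such an estimate holds was counted on some computed cases of the class; for further cases it may hold less often.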